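`Br[C:1](=[CH2:2])[CH:4]=[O:3].C1C[CH:5]=[CH:9]O1`

Bromine sits on C1 of `Br[C:1](=[CH2:2])[CH:4]=[O:3]`, the carbon that also carries the aldehyde carbon C4 and the terminal methylene carbon C2. In `C1C[CH:5]=[CH:9]O1` the double bond joins C5 and C9: C9 carries the ring oxygen, and C5 carries a ring methylene group. The step as drawn is `Br[C:1](=[CH2:2])[CH:4]=[O:3].C1C[CH:5]=[CH:9]O1>>Br[C:1]1=[CH:4][O:3][C@@H:5]2CCO[C@@H:9]2[CH2:2]1`. As drawn, from left to right, this step is a hetero-Diels-Alder reaction of a heterodiene with an alkene.

The heterodiene is the chain O3, C4, C1, C2 of the bromo compound: C2-C1 and C4-O3 are its two double bonds, and C1-C4 is the single bond between them. The ends of this chain are C2, with its two hydrogens, and O3, the aldehyde oxygen. The bromine stands on C1, an inner atom of the chain, and C4 bears one hydrogen. The alkene is C9-C5 of the ring molecule, with one hydrogen on each carbon.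

Two bonds form. C2-C9 joins the methylene end of the chain to the alkene carbon that bears the ring oxygen, and O3-C5 joins the aldehyde oxygen to the other alkene carbon. In the same step, C2-C1 drops to a single bond, C4-O3 drops to a single bond, C9-C5 drops to a single bond, and C1-C4 rises to a double bond. At the saddle point the reacting atoms form a ring of six atoms, and the transition state is endo.

The product has a new ring containing O3, fused to the five-membered ring along C9-C5. The bromine now stands on a double bond between C1 and C4, C4 also bears O3, and C5 and C9 are stereocentres.

The geometries come from B3LYP-D3(BJ)/def2-SVP; the barriers, electronic energies in the gas phase, count from the separated molecules. +4.2 kcal/mol: by so much this step's barrier moves from B3LYP-D3(BJ)/def2-SVP, 17.0 kcal/mol, to B3LYP-D3(BJ)/def2-TZVP, 21.2 kcal/mol. For that change the class's median is +3.8 kcal/mol over 153 steps computed alike; eight of ten lie between +3.0 kcal/mol and +4.5 kcal/mol; this step lies inside that span. What to allow for on a next step of this class computed alike: 0.8 kcal/mol around the barrier at B3LYP-D3(BJ)/def2-SVP with the class's median added, as in eight of ten or more of these steps. For this step the sum is 20.8 kcal/mol and the barrier at B3LYP-D3(BJ)/def2-TZVP 21.2 kcal/mol: 0.4 kcal/mol apart, within the allowance; with nothing added the two barriers lie 4.2 kcal/mol apart; this step is one of the 153 steps counted.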